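Which bonds change between which atoms in this step, and what sits at the reacting atoms? As drawn, `C[BH-:7](C)[N+:5](Cc1ccccc1)=[CH2:6]>>C[B:7](C)[N:5](Cc1ccccc1)[CH3:6]` has two methyl groups and H7 on boron B7, and a benzyl group and the methylene end C6 on nitrogen N5. As drawn, from left to right, this step is a hydride shift from boron to carbon in the Lewis adduct of a borane and an imine. The step starts from the Lewis adduct of the borane and the imine, and the B-N bond stays; the saddle point and the path are computed here for that adduct alone, in the gas phase. The reactant `[CH2:6]=[N+:5](Cc1ccccc1)[BH-:7](C)C` carries a formal positive charge on N5 and a formal negative charge on B7, which holds four bonds: to its two methyl carbons, to H7 and to N5. N5 is joined to C6 by a double bond, and C6 bears two hydrogens besides. In the product `C[B:7](C)[N:5]([CH3:6])Cc1ccccc1` both formal charges are gone. B7 holds three bonds, to its two methyl carbons and to N5, and C6 is now a methyl group on N5. H7 passes from B7 to C6. The H7-C6 bond forms and the B7-H7 bond breaks. C6-N5 drops to a single bond. No structure was relaxed in a solvent model: each such model acts on the gas-phase geometries as they are; every barrier is taken from the reactant at its lowest located minimum; one level serves throughout, B3LYP-D3(BJ)/def2-SVP, and the energies are electronic. For this step the calculation gives a barrier of 28.5 kcal/mol in the gas phase and of 29.7 kcal/mol in a conductor-like polarizable continuum model of toluene, and the shift is +1.2 kcal/mol. Across the 108 steps counted in this class, eight of ten shifts lie from +1.0 kcal/mol to +1.8 kcal/mol, around a median of +1.4 kcal/mol; this step belongs to those counted and lies within that span. As for a further step of this class, add 1.4 kcal/mol to its barrier in the gas phase to estimate the one in the conductor-like model of toluene; the margin that goes with the estimate is 0.4 kcal/mol, the span's greatest distance from the median; such a margin leaves the continuum model's own error aside. Worked through for this step, 28.5 kcal/mol plus 1.4 kcal/mol equals 29.9 kcal/mol, and the calculation in the conductor-like model of toluene has 29.7 kcal/mol, and that leaves 0.2 kcal/mol, inside the margin; with nothing added the gap would be 1.2 kcal/mol.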